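Start with the ring: in `N#CC[C:1]([CH2:8][O:7][CH:4]=[CH2:5])=[CH2:3]>>N#CC[C:1](=[CH2:8])[CH2:3][CH2:5][CH:4]=[O:7]` the reacting atoms at the transition state make a ring of six atoms, a chair, running C5, C4, O7, C8, C1, C3 and back to C5. Now the left side, atom by atom. C5 is a terminal methylene, double-bonded to C4. C4 carries O7, and O7 is joined to the methylene C8. C8 is bonded to C1, and C1 carries another terminal methylene, C3, through a double bond. The third substituent on C1 is a methylene bearing the cyano group. So the reactant is an allyl vinyl ether, an open chain with a carbon-carbon double bond at each end. The cyano arm has no labelled atom, and nothing in it changes as drawn.

Now the right side. The two ends of that chain, C5 and C3, are bonded to each other, so C5-C3 is the new bond. O7-C8 is gone, and it is the one bond lost. O7 is now the oxygen of an aldehyde on C4. C1 still has a double bond, but its partner is now C8, which has become the terminal methylene, while C3 is a chain methylene joined to C5. Check the neighbours: C1 has the same three carbons on both sides, and C4 keeps C5, O7 and its hydrogen. The atoms that swap a partner are C5, C3, O7 and C8. Both sides have two double bonds outside the cyano group, two carbon-carbon ones on the left and one carbon-carbon plus one carbon-oxygen on the right. Neither drawn structure has a ring; the ring belongs to the saddle point alone.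

Each number in a solvent rests on single points at the gas-phase geometries, in electronic energy at B3LYP-D3(BJ)/def2-SVP, and is set against the gas phase; the barrier is counted from the minimum at the reactant end of the path; up to 0.5 kcal/mol counts as about the same. The chair transition state carries a barrier of 26.9 kcal/mol in the gas phase. Acetonitrile lowers the barrier by 0.6 kcal/mol in the conductor-like model and lowers it by 0.8 kcal/mol in SMD. Toluene lowers the barrier by 0.3 kcal/mol in the conductor-like model and lowers it by 0.6 kcal/mol in SMD: the first counts as about the same as in the gas phase. In the conductor-like model the barrier comes out about the same in acetonitrile and in toluene: 0.3 kcal/mol apart. By charge is meant the IAO charge. The labelled atoms are, as drawn, the vinyl carbons C4 and C5, the ether oxygen O7, the methylene C8 and the alkene carbons C1 and C3, and at them C5-C3 forms, O7-C8 breaks, C4-O7 rises to a double bond, C8-C1 rises to a double bond, C5-C4 drops to a single bond and C1-C3 drops to a single bond. The labelled atoms bear 0.13 e more charge, whatever its sign, at the transition state than at the reactant end of the path. Take 100 steps computed alike whose labelled atoms bear over 0.10 e more charge, signs aside, at the transition state: acetonitrile in the conductor-like model lowers the barrier in 64 of them, leaves it about the same in 20 and raises it in 16; this step is among the 64 with the lower barrier; in SMD acetonitrile lowers this step's barrier.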